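`COC(OC)[C@H:8]1[O:3][O:9][O:5][CH2:6]1`

C8 of `COC(OC)[C@H:8]1[O:3][O:9][O:5][CH2:6]1>>[O:5]=[CH2:6].COC(OC)/[CH:8]=[O+:3]\[O-:9]` carries one hydrogen and a dimethoxymethyl group, whose carbon bears two methoxy groups and a hydrogen; its ring neighbour C6 is a methylene carbon. The step drawn here, read from left to right, is a cycloreversion of a primary ozonide to a carbonyl oxide and a carbonyl compound. The reactant, `COC(OC)[C@@H:8]1[CH2:6][O:5][O:9][O:3]1`, is a saturated five-membered ring in which C8 and C6 are bonded to each other and a chain of three oxygens, O3, O9 and O5, links them, with O3 on C8 and O5 on C6. C8 is a stereocentre in this ring. Two ring bonds break in the step: C8-C6 between the carbons and O9-O5 within the oxygen chain. The ring opens into two molecules. One is formaldehyde, `[CH2:6]=[O:5]`, where O5-C6 rises to a double bond and C6 bears two hydrogens and O5 alone. The other is `COC(/[CH:8]=[O+:3]\[O-:9])OC`, where C8-O3 rises to a double bond, O3 bears a formal positive charge and O9, now the terminal atom, a formal negative charge. Gas phase, electronic energies, barriers from the reactant at its lowest located minimum; the geometries come from B3LYP-D3(BJ)/def2-SVP. This step's barrier reads 20.3 kcal/mol at B3LYP/def2-SVP and 19.7 kcal/mol at B3LYP-D3(BJ)/def2-SVP, a move by -0.6 kcal/mol. Its class, 31 steps computed alike, has a median of -0.3 kcal/mol for that change, with eight of ten from -0.8 kcal/mol to +0.1 kcal/mol: this step lies inside that span. The class's median move is small, -0.3 kcal/mol, so it is the allowance that counts; for a next step of this class computed alike, add the class's median to its barrier at B3LYP/def2-SVP and allow 0.5 kcal/mol either way for the barrier at B3LYP-D3(BJ)/def2-SVP: it held in eight of ten or more of these steps. Taken as it is, this step's barrier at B3LYP/def2-SVP misses the one at B3LYP-D3(BJ)/def2-SVP by 0.6 kcal/mol; with the median added the sum reads 20.0 kcal/mol and misses by 0.3 kcal/mol: within the allowance. This step is itself among the 31 steps counted.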